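`[CH2:2]=[N+:9]=[N-:6].C[C:3]([N+](=O)[O-])=[CH2:4]>>C[C@@:3]1([N+](=O)[O-])[N:6]=[N:9][CH2:2][CH2:4]1`

`[CH2:2]=[N+:9]=[N-:6].CC(=O)[C:3](C)=[CH2:4]>>CC(=O)[C@:3]1(C)[N:6]=[N:9][CH2:2][CH2:4]1`

Taken from left to right as drawn, the one reaction is a 1,3-dipolar cycloaddition of a diazo compound to an alkene and so is the other.

Same in the nitro member and the acetyl member: the left-hand side has two molecules. One is the diazo compound, with carbon C2, central nitrogen N9 and terminal nitrogen N6. The other is an alkene, with a methylene end at C4 and a double bond C4-C3; C3 also carries a methyl group. The right-hand side is a single molecule with a five-membered ring of C3, N6, N9, C2 and C4. Two bonds are new: C2-C4 and N6-C3. C2-N9 drops to a single bond, and so does C4-C3. The one changed group is on C3: the nitro group, bonded through its nitrogen, in the nitro member, and the acetyl group, bonded through its carbonyl carbon, in the acetyl member. On both sides of each reaction it stands directly on C3, an atom whose bonds change.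

Two reaction energies within 1.0 kcal/mol of each other are too close to call; otherwise the more negative one is named as the lower; only the kind of energy changes; level and medium stay B3LYP-D3(BJ)/def2-SVP and the gas phase; a reaction energy is, for both members, the difference between the separate, relaxed molecules of the two sides, left-hand side subtracted from right-hand side; the same structures, optimised at B3LYP-D3(BJ)/def2-SVP, are used for both kinds of energy, and the harmonic frequencies come from that level; in the zero-point-corrected energy each molecule's electronic energy is raised by the zero-point energy of its harmonic vibrations. In electronic energy, -33.6 kcal/mol is computed as the reaction energy of the nitro member, -32.5 kcal/mol as that of the acetyl member; the nitro member's reaction energy is the lower of the two, by 1.1 kcal/mol. For the reaction energy in the zero-point-corrected energy the calculation returns -28.2 kcal/mol for the nitro member and -27.2 kcal/mol for the acetyl member: too close to call, the difference being 1.0 kcal/mol. On paper, the acetyl member's reaction forwards and the nitro member's backwards add up to an exchange, whose energy is the acetyl member's reaction energy less the nitro member's. On going from electronic energy to the zero-point-corrected energy the reaction energy of the nitro member shifts by +5.4 kcal/mol, the one of the acetyl member by +5.3 kcal/mol; the difference between the two changes by 0.1 kcal/mol, from +1.1 kcal/mol to +1.0 kcal/mol. The count for this class covers 132 pairs built from 150 reactions: a pair's difference changes by a median of 0.2 kcal/mol, against 5.4 kcal/mol for a reaction energy alone, both as sizes; in eight pairs out of ten the change is 0.4 kcal/mol or less; ranking is possible in electronic energy for 92 pairs: in the zero-point-corrected energy the ranking comes out the same in 87, opposite in none, too close to call in 5; this pair is part of that count. If the pair is a new one of this class, carry the difference in electronic energy over unchanged; eight times out of ten the difference in the zero-point-corrected energy lies within 0.4 kcal/mol of that; of the 92 ranked pairs the ranking survives in 87; one reaction energy alone shifts by 5.4 kcal/mol in the median, at least double the 0.2 kcal/mol of a difference; what is measured is the change of the kind of energy, not the error of the harmonic treatment. Held against that rule, this pair's difference changes by 0.1 kcal/mol, within the rule's 0.4 kcal/mol; the ranking that can be given in electronic energy, with the nitro member lower, is too close to call in the zero-point-corrected energy.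

How often such an estimate holds was counted on some computed cases of the class; for further cases it may hold less often.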